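On the left of `C[N+:2]([BH-:9](c1ccoc1)c1ccoc1)=[CH2:1]>>C[N:2]([B:9](c1ccoc1)c1ccoc1)[CH3:1]`, boron B9 bears the hydrogen H9, two furan rings, each joined through a ring carbon one atom removed from the oxygen, and the nitrogen N2; besides B9, N2 bears a methyl group and is double-bonded to C1, an unsubstituted methylene end. The formal charges as drawn are a plus on N2 and a minus on B9.

The step drawn here, read from left to right, is a hydride shift from boron to carbon in the Lewis adduct of a borane and an imine. The step starts from the Lewis adduct of the borane and the imine, and the B-N bond stays; the saddle point and the path are computed here for that adduct alone, in the gas phase.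

The reacting atoms lie in a chain: B9 is bonded to N2 and N2 to C1, so H9 passes from one end of that chain to the other. The B9-H9 bond breaks and the new H9-C1 bond forms. In the same step, C1-N2 drops to a single bond. In the product, C1 is a methyl group that bears the former H9, N2 is a neutral nitrogen with two methyl groups, and B9 is a neutral boron with three neighbours, its two furan rings and N2.

The geometries come from B3LYP-D3(BJ)/def2-SVP; the barriers, electronic energies in the gas phase, count from the reactant at its lowest located minimum. This step's barrier reads 31.7 kcal/mol at M06-2X/def2-TZVP and 30.8 kcal/mol at ωB97M-V/def2-TZVP, a move by -0.9 kcal/mol. The median move among 108 steps of its class computed alike is -0.5 kcal/mol; eight of ten of those steps lie between -0.9 kcal/mol and +0.3 kcal/mol: this step lies at the lower edge of that span. The class's median move, -0.5 kcal/mol, is slight, and the allowance is what counts; what carries over to a next step computed alike is the barrier at M06-2X/def2-TZVP plus the class's median, with an allowance of 0.8 kcal/mol, as an estimate of the barrier at ωB97M-V/def2-TZVP: in the class itself that held for eight of ten or more of the steps. This step's own barriers, 31.7 kcal/mol at M06-2X/def2-TZVP and 30.8 kcal/mol at ωB97M-V/def2-TZVP, differ by 0.9 kcal/mol; counting the median in, the sum is 31.2 kcal/mol, the distance 0.4 kcal/mol: within the allowance. The 108 steps counted include this step.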